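Picture the forecaster looking at `C[CH2:9][C:2](=O)[NH:8]CO` and at what it must become, `O=[C:2]=[N:8]CO` and `C[CH3:9]`. The forecaster thought at once of a cramped hydrogen shift. You can follow that from the drawing. H8 sits on N8, N8 is bonded to C2, and C2 carries the ethyl carbon C9. The hydrogen has to leave N8 and arrive at C9. The four atoms C9, C2, N8 and H8 are the only ones that take part, and they close a ring of four atoms.

What did the forecaster make of that ring? The forecaster reasoned that no wider ring was available to carry the hydrogen across. It reasoned that both old sigma bonds would have to be given up to a large extent before the new bond to hydrogen and the new pi bond could pay anything back. The forecaster argued that the departing ethyl carbon is a plain primary carbon and should get no help as it leaves, so the climb was expected to be very costly. The hydroxymethyl group on N8 was thought to change this only slightly.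

And where on the path should the top lie? The forecaster assumed an energy cost for the step as a whole and inferred that the transition state would be late. The forecaster pictured both breaking bonds as strongly stretched there, and it expected the stretch of the bond from C9 to the carbonyl carbon to be the greater of the two.

Now let us go through what the calculation delivers, starting with geometry. Take the bond to hydrogen. The optimised reactant has N8-H8 at 1.01 Å at the reactant end of the path. At the saddle point you find N8-H8 at 1.39 Å at the transition state. On that distance, the forecast of 1.35 Å for N8-H8 is 0.04 Å shorter than the calculated value and counts as a hit.

What about the carbon skeleton? The starting structure shows C9-C2 at 1.52 Å at the reactant end of the path. The top of the path has C9-C2 at 1.91 Å at the transition state. The forecast of 2.15 Å for C9-C2 is 0.24 Å longer than the calculated value. The new bond completes the ring: the same structure holds C9-H8 at 1.33 Å, and in the ethane that leaves you read C9-H8 at 1.10 Å at the product end of the path.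

How costly is the passage through this ring? You need a convention before any energy makes sense: barriers are counted from the minimum at the reactant end of the path; unless something else is named they are given in electronic energy, in the gas phase, at M06-2X/def2-TZVP//B3LYP-D3(BJ)/def2-SVP. With that settled, the computed path shows a barrier in electronic energy above the minimum at the reactant end of the path at M06-2X/def2-TZVP//B3LYP-D3(BJ)/def2-SVP in the gas phase that comes to 88.8 kcal/mol. For this height, the blind forecast of 80.0 kcal/mol for the barrier in electronic energy above the minimum at the reactant end of the path at M06-2X/def2-TZVP//B3LYP-D3(BJ)/def2-SVP in the gas phase lies 8.8 kcal/mol under the calculated value.

The remaining question is how far the bonds have come when the molecule stands at the top. A word on the quantities you are about to meet: bond orders are Wiberg bond orders in the IAO basis and charges are IAO charges, at B3LYP-D3(BJ)/def2-SVP. Begin with the hydrogen's old partner: N8-H8 has covered 65% of the way to its product bond order at the transition state. For the skeleton, C9-C2 has covered 52% of the way to its product bond order. For the hydrogen's new partner, C9-H8 has covered 38% of the way to its product bond order. You can also look at the one bond of the ring that stays, and there the calculation finds N8-C2 with a bond order of 1.52. Do you want a single figure for the whole ring? Here it is: on average the three forming and breaking bonds stand at 52% of their change in bond order. As to the place of the saddle point on the path, the blind forecast that the transition state would be late does not hold: this is a central transition state.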